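In the reactant, `CC[S+:5]([CH2:1][CH3:9])[CH-:2]c1ccc(Cl)cc1`, the sulfur S5 carries a formal positive charge and three carbon substituents: a plain ethyl group, a second ethyl group labelled C1 and C9, and the ylide carbon C2. C2 bears a formal negative charge, one hydrogen and a para-chlorophenyl group. C1 is the methylene end of the labelled ethyl group, attached directly to S5; C9 is its methyl end, and H9 is one of the three hydrogens on C9. C2 and H9 are joined through the chain of atoms S5, C1 and C9. The whole step as drawn is `CC[S+:5]([CH2:1][CH3:9])[CH-:2]c1ccc(Cl)cc1>>[CH2:9]=[CH2:1].CC[S:5][CH2:2]c1ccc(Cl)cc1`. As drawn, from left to right, this step is an alpha',beta elimination of a free sulfonium ylide over five centres, the ylide carbon taking the beta hydrogen, giving an alkene and a sulfide. One bond forms and two break. H9-C9 breaks and H9-C2 forms, which carries H9 from C9 onto C2. C1-S5 breaks, which detaches the labelled ethyl carbons from sulfur. C9-C1 rises to a double bond, and C1 and C9 make up ethene, `[CH2:9]=[CH2:1]`. The other product is the neutral sulfide `CC[S:5][CH2:2]c1ccc(Cl)cc1`, in which S5 has no formal charge and C2 is a methylene carbon bearing the former H9. Both barriers count from the reactant at its lowest located minimum, at B3LYP-D3(BJ)/def2-SVP, with geometries and harmonic frequencies of that level, as an ideal gas at 298.15 K and 1 atm; in this class one molecule passes through the saddle point. To reach a free energy of activation the electronic barrier is corrected for zero-point energy, for thermal enthalpy and, through minus the temperature times its change, for entropy. The electronic barrier of this step, 13.6 kcal/mol, becomes 12.0 kcal/mol in free energy: the correction amounts to -1.6 kcal/mol. 62 steps counted for the class: a median correction of -1.9 kcal/mol, four in five between -2.4 kcal/mol and -1.3 kcal/mol; this step's correction lies inside that range. With 1.9 kcal/mol taken off, the electronic barrier met the barrier in free energy within 0.6 kcal/mol in at least four of five counted steps; the same serves for a further step of the class. Here: 11.7 kcal/mol with the median correction, 12.0 kcal/mol by the calculation: 0.3 kcal/mol apart, inside the margin.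

How often such an estimate holds was counted on some computed cases of the class; for further cases it may hold less often.

B3LYP-D3(BJ)/def2-SVP puts this step's electronic barrier too low: on the same geometries ωB97M-V/def2-TZVP gives 23.3 kcal/mol.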